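The methyl group of the diene `[CH2:3]=[CH:7]/[CH:4]=[CH:6]/C` sits on C6, one end of its pair of conjugated double bonds; the other end, C3, is a methylene carbon with no substituent. The labelled form, `C/[CH:6]=[CH:4]/[CH:7]=[CH2:3]`, shows the chain running from C6 through C4 and C7 to C3, with C4 and C7 as its two inner carbons, each carrying one hydrogen. The aldehyde `C=C[CH:1]=[O:9]` carries a vinyl group on its carbonyl carbon C1, which also bears one hydrogen, and in the labelled form, `C=C[CH:1]=[O:9]`, the carbonyl oxygen is O9. The whole change as drawn is `C/[CH:6]=[CH:4]/[CH:7]=[CH2:3].C=C[CH:1]=[O:9]>>C=C[C@@H:1]1[C@@H:6](C)[CH:4]=[CH:7][CH2:3][O:9]1`. The new bond C6-C1 forms between the carbon bearing the methyl group and the carbon bearing the vinyl group. In the same step, the new bond C3-O9 forms between the methylene end of the diene and the carbonyl oxygen. Within the old diene chain, C6-C4 drops to a single bond, C7-C3 drops to a single bond, and C4-C7 rises to a double bond. In the old carbonyl group, C1-O9 drops to a single bond. The product `C=C[C@H]1OCC=C[C@@H]1C`, labelled `C=C[C@@H:1]1[C@@H:6](C)[CH:4]=[CH:7][CH2:3][O:9]1`, is a dihydropyran: a six-membered ring of five carbons and one oxygen, running O9, C1, C6, C4, C7, C3 and back to O9. The vinyl group ends up on C1, next to the ring oxygen, with its own double bond as in the aldehyde. The methyl group ends up on C6, so the two substituents stand on neighbouring ring carbons. Each of these two carbons keeps one hydrogen, and C3 remains a methylene group, now in the ring beside O9.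
As drawn, this reaction is a hetero-Diels-Alder reaction of a diene with a heterodienophile; a card of that class is counted over 36 such reactions that we have computed ourselves, each with a path that joins its two ends; all of them are computed here along the path that takes the exo approach, and pair butadiene or a 1-substituted open-chain diene with an aliphatic aldehyde. Energies are electronic energies at ωB97M-V/def2-TZVP//B3LYP-D3(BJ)/def2-SVP in the gas phase; a barrier counts from the separated molecules. The card's barriers have a median of 27.4 kcal/mol; eight of ten lie between 21.1 kcal/mol and 30.8 kcal/mol. How far such an estimate carries, the members show: left out in turn and given the median of the others, they are missed by 2.8 kcal/mol on the mean; for 50% of them the estimate lies within two kcal/mol. Left out in its turn, this reaction is given 27.4 kcal/mol. Its calculated barrier is 28.6 kcal/mol. This barrier lies inside the span in which eight of ten of the card's barriers lie. The estimate came out 1.2 kcal/mol too low, a miss smaller than the card's mean error of 2.8 kcal/mol. At the saddle point, for C6-C1 the card's middle eight tenths run from 2.00 Å to 2.19 Å, the card's estimate is 2.08 Å, the calculated length 2.18 Å; for C3-O9 the card's middle eight tenths run from 1.87 Å to 2.05 Å, the card's estimate is 1.99 Å, the calculated length 1.89 Å. As judged by how far its bonds have changed, the saddle point is central.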